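`CCO[C:5](=[O:6])[C@H:9](C)[Si:7](C)(C)C`

Si7-O6 and Si7-C9 are the bonds at issue in the reaction `CCO[C:5](=[O:6])[C@H:9](C)[Si:7](C)(C)C>>CCO/[C:5]([O:6][Si:7](C)(C)C)=[CH:9]/C`. As drawn, from left to right, this step is a 1,3-shift of a silyl group from carbon to oxygen. Si7-O6 forms in this step. Si7-C9 breaks in the same step. The reactant is the ethyl ester of a propanoic acid that carries a trimethylsilyl group on the carbon next to the carbonyl group. That carbon is C9, a stereocentre as drawn: it bears a hydrogen, a methyl group, the silicon Si7 and the carbonyl carbon C5. C5 holds the carbonyl oxygen O6 by a double bond and the ethoxy oxygen by a single bond. Si7 bears three methyl groups, and none of these three bonds changes in the step. The ethoxy group likewise keeps all its bonds. Si7 starts on C9 and ends on O6, and these two atoms are both joined to C5. The product is a silyl ketene acetal. Its C9-C5 bond rises to a double bond, and its C5-O6 bond drops to a single bond. C5 now bears the ethoxy group and the trimethylsilyloxy group, while C9 bears its hydrogen and its methyl group and is no longer a stereocentre. As drawn, the methyl group on C9 and the ethoxy group on C5 stand on opposite sides of the new double bond. Gas phase, electronic energies, barriers from the reactant at its lowest located minimum; the geometries come from B3LYP-D3(BJ)/def2-SVP. The barrier of this step: 39.8 kcal/mol at M06-2X/def2-TZVP; 39.5 kcal/mol at ωB97M-V/def2-TZVP; the move, -0.3 kcal/mol. Eight of ten of the 83 steps of its class computed alike show a move between -0.9 kcal/mol and -0.4 kcal/mol, with a median of -0.6 kcal/mol: this step lies over the upper end of that span. What to allow for on a next step of this class computed alike: 0.3 kcal/mol around the barrier at M06-2X/def2-TZVP with the class's median added, as in eight of ten or more of these steps. This step's own sum, 39.2 kcal/mol, misses its barrier at ωB97M-V/def2-TZVP by 0.3 kcal/mol: within the allowance; that allowance is the span's longer side: a step can lie beyond the nearer end of the span and within the allowance; with nothing added the two barriers lie 0.3 kcal/mol apart; this step is itself among the 83 steps counted.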